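What changes in this reaction, and how high is its barrier: `CC(C)Oc1ccc(-[c:5]2[n:7][n:1][n:6](C)[n:3]2)cc1>>CC(C)Oc1ccc([C:5]#[N+:3][N-:6]C)cc1.[N:7]#[N:1]`?

Two bonds have to break, C5-N7 and N6-N1, and no bond forms between atoms that were apart; C5-N3 and N1-N7 stay and are drawn as triple bonds in the products. As drawn, from left to right, this step is a loss of dinitrogen from a 2,5-disubstituted tetrazole to a nitrile imine.

The reactant has two rings, joined by a single bond. One is a five-membered ring of one carbon and four nitrogens, and the other is a benzene ring. Going round the five-membered ring, the atoms run C5, N7, N1, N6, N3 and back to C5. C5 is the ring's one carbon, and it carries the benzene ring. N6 carries a methyl group. N7, N1 and N3 carry no substituent. At the para position of the benzene ring stands an isopropoxy group, joined through its oxygen. That group and the methyl group are bystanders in the bond changes as drawn.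

Both breaking bonds lie in the five-membered ring, and cutting them opens it into two fragments. N7 and N1 leave as a molecule of their own, `N#N`, with no other neighbour. C5, N3 and N6 remain as an open chain in `C[N-:6][N+:3]#[C:5]c1ccc(OC(C)C)cc1`: C5 still bears the benzene ring, N3 bears a formal positive charge, and N6 bears the methyl group and a formal negative charge.

Barriers from the minimum at the reactant end of the path, in electronic energy, in the gas phase, on geometries optimised at B3LYP-D3(BJ)/def2-SVP. Between M06-2X/def2-TZVP and ωB97M-V/def2-TZVP this step's barrier moves by +1.0 kcal/mol: from 50.2 kcal/mol to 51.2 kcal/mol. For that change the class's median is +1.3 kcal/mol over 40 steps computed alike; eight of ten lie between +0.4 kcal/mol and +1.5 kcal/mol; this step lies inside that span. Add the class's median to a barrier at M06-2X/def2-TZVP: in eight of ten or more of these steps the sum lay within 0.9 kcal/mol of the barrier at ωB97M-V/def2-TZVP; on a next step of the class allow for as much. Held against this step: the sum, 51.5 kcal/mol, lies 0.3 kcal/mol from the barrier at ωB97M-V/def2-TZVP, 51.2 kcal/mol: inside the allowance.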